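A: Look for the ring of atoms in which the bonds change, and take the step as drawn: `COC(OC)[C@@H:6]([CH:3]=[CH2:9])[O:2][C:5](C(F)(F)F)=[NH:1]>>COC(OC)/[CH:6]=[CH:3]\[CH2:9][NH:1][C:5](C(F)(F)F)=[O:2]`. At the saddle point N1, C5, O2, C6, C3 and C9 make up a ring of six atoms, a chair.

B: What kind of step is this?

A: As drawn, from left to right, this step is a [3,3]-sigmatropic rearrangement of an allylic imidate to an amide (the Overman type).

B: Which bonds change, reading only the two structures?

A: N1-C9 forms and O2-C6 breaks. On one side of the ring, C5-O2 rises to a double bond and N1-C5 drops to a single bond. On the other side, C6-C3 rises to a double bond and C3-C9 drops to a single bond. The trifluoromethyl group stays on C5, and the carbon with its two methoxy groups stays on C6.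

B: Where do the structures come from?

A: The saddle point and the minima on both sides were optimised at B3LYP-D3(BJ)/def2-SVP. Every other level here is a single point on those geometries.

B: Then two questions stand open. How high is the barrier at each level, and how far does each one differ from the number at the geometry's own level?

A: Fix the convention for the energies. The setting, unless another is named: electronic energy, B3LYP-D3(BJ)/def2-SVP, the gas phase, with a barrier measured from the reactant at its lowest located minimum. The optimised structures give a 27.7 kcal/mol barrier in electronic energy above the reactant at its lowest located minimum at B3LYP-D3(BJ)/def2-SVP in the gas phase.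

B: And the single points, one functional after another?

A: The series opens with a 31.2 kcal/mol barrier in electronic energy above the reactant at its lowest located minimum at B3LYP/def2-SVP//B3LYP-D3(BJ)/def2-SVP in the gas phase. Next comes a 25.3 kcal/mol barrier in electronic energy above the reactant at its lowest located minimum at B3LYP-D3(BJ)/6-31G(d)//B3LYP-D3(BJ)/def2-SVP in the gas phase.

B: What do the remaining two levels give?

A: One of them gives a 34.4 kcal/mol barrier in electronic energy above the reactant at its lowest located minimum at ωB97X-D/def2-SVP//B3LYP-D3(BJ)/def2-SVP in the gas phase. The other gives a 32.3 kcal/mol barrier in electronic energy above the reactant at its lowest located minimum at ωB97X-D/6-311+G(d,p)//B3LYP-D3(BJ)/def2-SVP in the gas phase.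

B: Now the reaction energies, in the same sequence of levels.

A: The geometry's own level has a reaction energy that comes to -25.0 kcal/mol in electronic energy between the reactant and the product, each at its lowest located minimum at B3LYP-D3(BJ)/def2-SVP in the gas phase. The first single point has a reaction energy that comes to -23.1 kcal/mol in electronic energy between the reactant and the product, each at its lowest located minimum at B3LYP/def2-SVP//B3LYP-D3(BJ)/def2-SVP in the gas phase. The second has a reaction energy that comes to -24.1 kcal/mol in electronic energy between the reactant and the product, each at its lowest located minimum at B3LYP-D3(BJ)/6-31G(d)//B3LYP-D3(BJ)/def2-SVP in the gas phase. The third has a reaction energy that comes to -25.2 kcal/mol in electronic energy between the reactant and the product, each at its lowest located minimum at ωB97X-D/def2-SVP//B3LYP-D3(BJ)/def2-SVP in the gas phase. The fourth has a reaction energy that comes to -23.9 kcal/mol in electronic energy between the reactant and the product, each at its lowest located minimum at ωB97X-D/6-311+G(d,p)//B3LYP-D3(BJ)/def2-SVP in the gas phase.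

B: Back to the barrier. What separates each single point from the geometry's own level?

A: Take the levels in the same sequence. In electronic energy in the gas phase, the change from B3LYP-D3(BJ)/def2-SVP to B3LYP/def2-SVP//B3LYP-D3(BJ)/def2-SVP raises the barrier, counted from the reactant at its lowest located minimum, by 3.5 kcal/mol. For the second single point, in electronic energy in the gas phase, the change from B3LYP-D3(BJ)/def2-SVP to B3LYP-D3(BJ)/6-31G(d)//B3LYP-D3(BJ)/def2-SVP lowers the barrier, counted from the reactant at its lowest located minimum, by 2.4 kcal/mol.

B: And the last two?

A: For the third, in electronic energy in the gas phase, the change from B3LYP-D3(BJ)/def2-SVP to ωB97X-D/def2-SVP//B3LYP-D3(BJ)/def2-SVP raises the barrier, counted from the reactant at its lowest located minimum, by 6.7 kcal/mol. For the fourth, in electronic energy in the gas phase, the change from B3LYP-D3(BJ)/def2-SVP to ωB97X-D/6-311+G(d,p)//B3LYP-D3(BJ)/def2-SVP raises the barrier, counted from the reactant at its lowest located minimum, by 4.6 kcal/mol.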